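One starting molecule, two ways to move its vinyl group. The reactant is `[H]/N=[C:8](\[N:9]=[C:5]=O)[CH:4]=C`: C8 carries an imine nitrogen with its hydrogen, the vinyl carbon C4, and N9, and N9 is the nitrogen of an isocyanate group whose carbon is C5. In both channels C4 gives up its bond to C8. The difference is where C4 is attached in the product, and what becomes of the isocyanate carbon.

In channel 1, written `[H]/N=[C:8](\[N:9]=[C:5]=O)[CH:4]=C>>C=[CH:4][C:5](=O)[N:9]=[C:8]=N`, C4-C5 forms and C8-C4 breaks. The product `C=[CH:4][C:5](=O)[N:9]=[C:8]=N` is a single molecule in which C5 has become a carbonyl carbon between the vinyl group and N9. The reacting atoms C4, C5, N9 and C8 make a ring of four atoms at the transition state.

In channel 2, written `[H]/N=[C:8](\[N:9]=[C:5]=[O:3])[CH:4]=C>>[O+:3]#[C-:5].C=[CH:4][N:9]=[C:8]=N`, C4-N9 forms, while N9-C5 breaks and C8-C4 breaks. C5 and O3 are found in the product as carbon monoxide, `[C-]#[O+]`, next to `C=[CH:4][N:9]=[C:8]=N`, in which the vinyl group sits directly on N9.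

That leaves several things to ask. How far has each changing bond come at each saddle point? Do the bonds of one channel change evenly? How high is each barrier, and what does each product side cost?

A word on the measure used for the bonds: bond orders are Wiberg bond orders in the IAO basis, at B3LYP-D3(BJ)/def2-SVP on the data set's geometries.

Take channel 1. For the new bond, C4-C5 has made 63% of its change in bond order at the transition state of channel 1. For the bond that is given up, C8-C4 has made 48% of its change in bond order. As a summary of the pair, on average the two forming and breaking bonds stand at 55% of their change in bond order.

Now channel 2, where three bonds are made or broken. For the new bond to nitrogen, C4-N9 has made 33% of its change in bond order at the transition state of channel 2. For the bond that holds the carbon monoxide unit, N9-C5 has made 73% of its change in bond order, and for the bond from the vinyl carbon to C8, C8-C4 has made 35% of its change in bond order. Over the set, on average the three forming and breaking bonds stand at 47% of their change in bond order.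

With the bonds described, the energies can be brought in, and their convention is this: barriers are counted from the reactant as the data set optimised it on its own; unless something else is named they are given in electronic energy, in the gas phase, at B3LYP-D3/TZVP. The energies are the RGD1 data set's own, at B3LYP-D3/TZVP; the set assigned each saddle point to its reaction with a trained classifier and reports no path followed from any of them at a DFT level; bond orders and charges are ours, at B3LYP-D3(BJ)/def2-SVP on the data set's geometries.

On the heights of the two saddle points, the calculation finds that going from channel 1 to channel 2 raises the barrier in electronic energy at B3LYP-D3/TZVP in the gas phase (above the reactant as the data set optimised it on its own) by 21.7 kcal/mol, from 68.8 kcal/mol to 90.5 kcal/mol. The verdict is plain: channel 1 has the lower barrier of the two channels told here.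

What about the two product sides? Here the reaction energy in electronic energy at B3LYP-D3/TZVP in the gas phase (between the molecules of the two sides, each as the data set optimised it on its own) on channel 1, 8.2 kcal/mol, is lower than that on channel 2, 24.6 kcal/mol.

What sets the two transition states apart? As to their position, the transition state is central in both channels. Within channel 2 the three bonds can be set against each other in pairs. For the departing carbon monoxide unit against the new bond, N9-C5 is further along than C4-N9 at the transition state of channel 2. For the two breaking bonds, at the transition state of channel 2, C8-C4 is less advanced than N9-C5. For the two bonds at the vinyl carbon, C8-C4 and C4-N9 are about equally far along at the transition state of channel 2. How evenly do the bonds of each channel change, when the two saddle points are put side by side? In the computed numbers, the synchronicity at the transition state of channel 2, 0.72, is smaller than that at the transition state of channel 1, 0.87.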